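`C1C[N+:2]([O-:9])=[CH:7]C1.CC(=O)OC[C:1]#[C:5]C`

Start with the ring of the reacting atoms at the saddle point: five atoms, C7, C1, C5, O9 and N2. Where do they come from? Here is the reaction as drawn: `C1C[N+:2]([O-:9])=[CH:7]C1.CC(=O)OC[C:1]#[C:5]C>>CC(=O)OC[C:1]1=[C:5](C)[O:9][N:2]2CCC[C@H:7]21`. As drawn, from left to right, this step is a 1,3-dipolar cycloaddition of a nitrone to an alkyne.

Read the left side with me. N2 carries a positive charge, O9 is bonded to it with a negative charge, and N2 has a double bond to C7. In the other molecule, C1 and C5 share a triple bond. C1 bears a methylene group with the ester group on it, and C5 bears a methyl group. What must change? Two bonds form, C7-C1 and O9-C5. C7-N2 drops to a single bond, and C1-C5 drops to a double bond.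

You can read all that off the drawing, but the height of the barrier needs a calculation. The saddle point and the minima on both sides were optimised at B3LYP-D3(BJ)/def2-SVP, and every other level in this case is a single point on those geometries. How high is the barrier at the geometry's own level? And what do the other levels give?

Unless something else is named, barriers are counted from the separated molecules and given in electronic energy, in the gas phase, at B3LYP-D3(BJ)/def2-SVP. The climb from the two molecules comes out as a 5.7 kcal/mol barrier at B3LYP-D3(BJ)/def2-SVP in the gas phase, in electronic energy, above the separated molecules. What happens when you take the dispersion term away? The calculation then has a 14.9 kcal/mol barrier at B3LYP/def2-SVP//B3LYP-D3(BJ)/def2-SVP in the gas phase, in electronic energy, above the separated molecules. And with the dispersion term back and another basis set? You get a 5.8 kcal/mol barrier at B3LYP-D3(BJ)/6-31G(d)//B3LYP-D3(BJ)/def2-SVP in the gas phase, in electronic energy, above the separated molecules. Now bring in another functional with another basis set: this saddle point carries a 10.0 kcal/mol barrier at PBE0-D3(BJ)/def2-TZVP//B3LYP-D3(BJ)/def2-SVP in the gas phase, in electronic energy, above the separated molecules. The remaining level gives a 14.0 kcal/mol barrier at ωB97X-D/def2-TZVP//B3LYP-D3(BJ)/def2-SVP in the gas phase, in electronic energy, above the separated molecules.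

Now turn to the whole step, from the two molecules to the product. The geometry's own level gives a reaction energy of -53.2 kcal/mol at B3LYP-D3(BJ)/def2-SVP in the gas phase, in electronic energy, between the separate, relaxed molecules of the two sides. Taking the dispersion term away, you find a reaction energy of -44.1 kcal/mol at B3LYP/def2-SVP//B3LYP-D3(BJ)/def2-SVP in the gas phase, in electronic energy, between the separate, relaxed molecules of the two sides. The change of basis set gives a reaction energy of -54.5 kcal/mol at B3LYP-D3(BJ)/6-31G(d)//B3LYP-D3(BJ)/def2-SVP in the gas phase, in electronic energy, between the separate, relaxed molecules of the two sides. The remaining two levels give a reaction energy of -53.2 kcal/mol at PBE0-D3(BJ)/def2-TZVP//B3LYP-D3(BJ)/def2-SVP in the gas phase, in electronic energy, between the separate, relaxed molecules of the two sides and a reaction energy of -50.6 kcal/mol at ωB97X-D/def2-TZVP//B3LYP-D3(BJ)/def2-SVP in the gas phase, in electronic energy, between the separate, relaxed molecules of the two sides.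

How big is each shift in the barrier? Take the levels in the same order, beginning with the dispersion term: at B3LYP-D3(BJ)/def2-SVP, in electronic energy, the D3(BJ) dispersion term lowers the barrier, counted from the separated molecules, by 9.2 kcal/mol. Next comes the change of basis set: with B3LYP-D3(BJ)/def2-SVP as the reference, B3LYP-D3(BJ)/6-31G(d)//B3LYP-D3(BJ)/def2-SVP moves the barrier, counted from the separated molecules, by no more than 0.1 kcal/mol, in electronic energy in the gas phase: the two values count as about the same. Then the third level: with B3LYP-D3(BJ)/def2-SVP as the reference, PBE0-D3(BJ)/def2-TZVP//B3LYP-D3(BJ)/def2-SVP gives a barrier, counted from the separated molecules, that is 4.3 kcal/mol higher, in electronic energy in the gas phase. And the fourth: with B3LYP-D3(BJ)/def2-SVP as the reference, ωB97X-D/def2-TZVP//B3LYP-D3(BJ)/def2-SVP gives a barrier, counted from the separated molecules, that is 8.3 kcal/mol higher, in electronic energy in the gas phase.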